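In `CC(C)(C(F)(F)F)[C:3]#[CH:8].Cl[B:5](Cl)[Cl:1]>>CC(C)(C(F)(F)F)/[C:3](=[CH:8]/[Cl:1])[B:5](Cl)Cl` the alkyne has two different ends, joined by the triple bond between C3 and C8. C8 is the terminal carbon and carries one hydrogen. C3 is the internal carbon, and its neighbour is a quaternary carbon bearing two methyl groups and a trifluoromethyl group, so that neighbour carries no hydrogen. The other molecule is boron trichloride: B5 carries three chlorines, one of them labelled Cl1, and no fourth group.

As drawn, from left to right, this step is a haloboration of an alkyne, boron and the halogen adding to one side over four centres.

Reading the labels across the arrow, two bonds form and one breaks. C3-B5 is a new bond, joining the internal alkyne carbon to boron. C8-Cl1 is also new, and it puts a chlorine on the terminal carbon. B5-Cl1 breaks, so the chlorine now on C8 is one that boron held at the start. The triple bond between C3 and C8 is drawn as a double bond in the product. There C3 bears the boron with its two remaining chlorines, and C8 bears Cl1 and its hydrogen. Across that double bond, as drawn, Cl1 and B5 stand on one side, and the quaternary carbon stands opposite Cl1.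

In this class two molecules meet at the saddle point; its barriers here are measured from the separated molecules, at B3LYP-D3(BJ)/def2-SVP, on that level's own geometries and harmonic frequencies, each gas ideal at 1 atm, 298.15 K. Zero-point energy, thermal enthalpy and entropy all change on the way up; the first two changes, and minus the temperature times the third, make the electronic barrier a free energy of activation. For this step the calculation gives 13.1 kcal/mol in electronic energy and 26.4 kcal/mol in free energy: its correction is +13.3 kcal/mol. By itself the entropy term is +13.1 kcal/mol: two molecules that moved freely are one unit at the saddle point, and that motion is now vibration. Among 59 steps of this class the correction runs from +10.4 kcal/mol to +13.9 kcal/mol in four cases of five, with +12.3 kcal/mol as its median; the step told here lies inside that range. Adding 12.3 kcal/mol to the electronic barrier of each of these steps gave the one in free energy to within 1.9 kcal/mol in at least four cases in five: the margin to keep. Checked on this step itself: 25.4 kcal/mol from the rule, 26.4 kcal/mol from the calculation, a distance of 1.0 kcal/mol, inside the margin.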